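Read by atom label, which bonds have to be made and which broken in `[cH:8]1[cH:6][n:7][n:4][cH:2][n:11]1.CC/[CH:10]=[CH:3]/C=O>>CC[C@@H:10]1[C@H:6]2[CH:8]=[N:11][C@H:2]([N:4]=[N:7]2)[C@H:3]1C=O`?

As drawn, from left to right, this step is a Diels-Alder reaction of an azine with an alkene or allene.

What joins the two molecules? C6-C10 and C2-C3 are the two new bonds on the product side. No pair of bonded atoms comes apart completely.

What are the two molecules on the left? One is a six-membered ring of three nitrogen atoms and three carbon atoms. The other is an open chain of five carbon atoms, an aldehyde with a carbon-carbon double bond next to its carbonyl group.

What sits at the four atoms that receive new bonds? C2 and C6 stand opposite each other in the ring, and each carries one hydrogen. C3 carries the formyl group and one hydrogen, and C10 carries the ethyl group and one hydrogen. The formyl and ethyl groups stand trans across C10-C3 as drawn.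

What becomes of the bonds next to the new ones? C10-C3 drops to a single bond. In the former ring, C6-N7, N4-C2, C8-C6 and C2-N11 drop to single bonds, while N7-N4 and C8-N11 each rise to a double bond.

What is the product? It is one bicyclic molecule in which three bridges of two atoms each link C2 and C6.

Throughout this class two molecules become one; both reaction energies are differences between the separate, relaxed molecules of the two sides, product side less reactant side; the geometries, the harmonic frequencies and the energies all come from one level, B3LYP-D3(BJ)/def2-SVP in the gas phase. In electronic energy the reaction energy is -11.1 kcal/mol, with zero-point energy -7.3 kcal/mol: this step's correction comes to +3.8 kcal/mol. Zero-point energy is what vibrations hold even at absolute zero; where two molecules join, part of their translation and rotation turns into new vibrations, which add to the product side's zero-point energy. Leaving the class aside and counting all 22,029 computed steps in which two molecules become one, none larger than 28 non-hydrogen atoms, the median correction is +4.5 kcal/mol, four in five from +3.4 kcal/mol to +5.6 kcal/mol; for a step whose class is not counted, that gives: electronic reaction energy plus 4.5 kcal/mol, margin 1.1 kcal/mol. That count is mostly of cycloadditions, though, and a whole class of any kind can lie outside its margin. Within the class, over 586 counted steps, the correction has its median at +4.1 kcal/mol; +3.6 kcal/mol to +4.6 kcal/mol holds four of five; this step's own correction lies inside that range. To estimate the reaction energy with zero-point energy of a further step of this class, add 4.1 kcal/mol to its electronic reaction energy and allow 0.5 kcal/mol, as far as that range reaches from the median; a margin here is on the correction alone, not on the reaction energy's own accuracy. Here the rule by the count of molecules yields -6.6 kcal/mol and the calculation -7.3 kcal/mol: a gap of 0.7 kcal/mol, inside that rule's margin of 1.1 kcal/mol. With the class's median instead, -11.1 kcal/mol plus 4.1 kcal/mol makes -7.0 kcal/mol, 0.3 kcal/mol away from the computed -7.3 kcal/mol, inside the class's margin of 0.5 kcal/mol; on this step the class's rule is the closer of the two.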